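The reactant `C=[C:9]=[N:7][CH:2]1O[C:1]1=C` is a three-membered ring made of C1, C2 and one oxygen atom. C1 carries an exocyclic methylene group. C2 carries one hydrogen atom and the nitrogen N7, and N7 is doubly bonded to C9, which in turn is doubly bonded to a terminal methylene group. The product `C=[c:9]1[n:7][cH:2]o[c:1]1=C` is a five-membered ring that contains C1, the oxygen atom, C2, N7 and C9, with a methylene group on C1 and another on C9. Setting the two drawings side by side, C1-C2 breaks and C1-C9 forms. The four reacting atoms C1, C2, N7 and C9 make up a ring of four atoms at the transition state. The oxygen atom is bonded to C1 and to C2 in both drawings.

What would one expect from the structures alone? The forecaster pictured an opening of the small ring in which the ring oxygen and the exocyclic methylene group would stabilise the charge that develops on stretching C1-C2. The forecaster judged C9 to be the electrophilic site of the cumulated unit, and it reasoned that C9 would be well placed to accept C1. Because C9 is tied to the ring only through N7, the forecaster expected C1-C2 to be largely broken while C1-C9 would have made only a small part of its change. It therefore expected both distances at the transition state to be long, and it expected the breaking bond to be the one further along. The forecaster thought that the ring opening would dominate the cost, and it expected the help from oxygen and methylene to keep the barrier below that of an unassisted opening.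

The geometry of the saddle point comes next. The calculation gives 1.66 Å for C1-C2 and 1.96 Å for C1-C9 at the transition state. On the breaking bond: the forecast of 2.15 Å for C1-C2 is 0.49 Å longer than the calculated value. On the forming bond: the forecast of 2.25 Å for C1-C9 is 0.29 Å longer than the calculated value.

Distances alone do not say how much bonding is present, and for that a definition is needed: the charges are IAO charges and the bond orders are of Wiberg's kind, in the IAO basis, at B3LYP-D3(BJ)/def2-SVP on the data set's geometries. The calculation gives a bond order of 0.61 for C1-C2 at the transition state and a bond order of 0.43 for C1-C9. The two flanking bonds of the four-membered array take part as well, with a bond order of 1.55 for C9-N7 and a bond order of 1.24 for C2-N7. On the share of change reached by each of the two main bonds: C1-C2 has made 39% of its change in bond order, and C1-C9 has made 41% of its change in bond order. C1-C2 is thus less broken, and C1-C9 further formed, than the forecaster expected. On the comparison of the two: the blind forecast that C1-C2 would be further along than C1-C9 at the transition state stays open: the calculation does not settle it. As to where the transition state stands between the two sides, the saddle point is early. How much charge sits on the reacting carbon atoms? The calculation gives 0.12 e on C1 at the transition state, 0.19 e on C9 and 0.22 e on C2.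

How high is the barrier? For the energies, the level is B3LYP-D3/TZVP in the gas phase and the energies are given in electronic energy, unless something else is named; a barrier is counted from the reactant as the data set optimised it on its own. Bond orders and charges are ours, at B3LYP-D3(BJ)/def2-SVP on the geometries of the RGD1 data set; the energies are that set's own, at B3LYP-D3/TZVP; the set assigned the saddle point to this reaction with a trained classifier, and it reports no path followed from it at a DFT level. The data set lists this step in the opposite direction: the side told here as the reactant is the one that it lists as the product, and the barrier told here is counted from the data set's own energies of the saddle point and of that side. The calculation gives a barrier of 55.6 kcal/mol in electronic energy at B3LYP-D3/TZVP in the gas phase (above the reactant as the data set optimised it on its own). On that height: the blind forecast of 28.0 kcal/mol for the barrier in electronic energy at B3LYP-D3/TZVP in the gas phase (above the reactant as the data set optimised it on its own) lies 27.6 kcal/mol under the calculated value. For the two sides against each other, the calculation gives a reaction energy in electronic energy at B3LYP-D3/TZVP in the gas phase (between the molecules of the two sides, each as the data set optimised it on its own) that comes to -48.1 kcal/mol. For the way back from the five-membered ring, it gives a reverse barrier in electronic energy at B3LYP-D3/TZVP in the gas phase (above the product as the data set optimised it on its own) that comes to 103.7 kcal/mol.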